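Read the groups at the reacting atoms straight off the drawing: `CC(C)(C)[C:3]#[N+:2][CH2-:5].C[C:9]#[CH:8]>>CC(C)(C)[C:3]1=[N:2][CH2:5][CH:8]=[C:9]1C`. As drawn, from left to right, this step is a 1,3-dipolar cycloaddition of a nitrile ylide to an alkyne. In `[CH2-:5][N+:2]#[C:3]C(C)(C)C`, the reacting atoms form a chain of three, C3, N2 and C5. C3 carries a tert-butyl group and is drawn with a triple bond to N2, which bears the formal positive charge. C5 is a methylene end with two hydrogens, and it bears the formal negative charge. The partner `[CH:8]#[C:9]C` is propyne, with a methyl group on C9 and one hydrogen on C8. Two bonds form: C3-C9 joins the carbon with the tert-butyl group to the carbon with the methyl group, and C5-C8 joins the methylene end to the carbon with the hydrogen. C9-C8 drops to a double bond. The product `C[C:9]1=[CH:8][CH2:5][N:2]=[C:3]1C(C)(C)C` is a five-membered ring of C3, N2, C5, C8 and C9, drawn with a double bond between C3 and N2 and with no formal charge on either N2 or C5. Each barrier stands above the separated molecules; a solvent model enters by single points alone, on the geometries optimised in the gas phase; barriers are told in electronic energy, at B3LYP-D3(BJ)/def2-SVP. This step's barrier stands at 6.8 kcal/mol in the gas phase and at 7.8 kcal/mol in a conductor-like polarizable continuum model of toluene, a shift of +1.0 kcal/mol with the change of medium. Looking at all 305 counted steps of this class, a median shift of +1.0 kcal/mol is found, and a span of +0.6 kcal/mol to +1.4 kcal/mol for eight of ten; this step belongs to those counted and lies within that span. Where a further step of this class comes in, to get the barrier in the conductor-like model of toluene, add 1.0 kcal/mol to the one in the gas phase, the margin being 0.4 kcal/mol, the farthest that the span runs from its median; the margin takes up the spread of the shift: how near a continuum model comes to a real solvent is another matter. For the step at hand, 6.8 kcal/mol plus 1.0 kcal/mol gives 7.8 kcal/mol, the very value computed in the conductor-like model of toluene, to the tenth; the barrier in the gas phase, left as it is, lies 1.0 kcal/mol from the value computed in the conductor-like model of toluene.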